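`C/[CH:5]=[C:8](C)\[C:3](C)=[CH:2]\O`

Look at the ring in which the bonds change: at the saddle point the reacting atoms C2, C3, C8 and C5 form a ring of four atoms. Where do these atoms sit at the start? In `C/[CH:5]=[C:8](C)\[C:3](C)=[CH:2]\O` they make an open chain. C2 carries the hydroxyl group, C3 and C8 each carry a methyl group, and C5 carries a methyl group as well. You can read the whole step from `C/[CH:5]=[C:8](C)\[C:3](C)=[CH:2]\O>>C[C@H:5]1[C:8](C)=[C:3](C)[C@H:2]1O`. Which bond is new? C2-C5 forms, and it joins the two ends of the chain. What goes with it inside the chain? C3-C2 drops to a single bond, C3-C8 rises to a double bond, and C8-C5 drops to a single bond. The outcome is `CC1=C(C)[C@H](C)[C@@H]1O`, a carbocycle with one double bond, in which the carbon with the hydroxyl group and the carbon with the lone methyl group are now neighbours and both are stereocentres.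

Now you need energies, and a convention for them: unless something else is named, an energy here is an electronic energy at B3LYP-D3(BJ)/def2-SVP in the gas phase, and a barrier is counted from the minimum at the reactant end of the path. The saddle point and the minima on both sides of it were optimised at that level, and the two other levels are single points on those structures.

Two questions stand open. How high is the saddle point above the open chain? And what does the answer look like when another level is named beside it?

Start with the level that found the structures. For the ring closure the calculation finds a barrier of 36.0 kcal/mol in electronic energy above the minimum at the reactant end of the path at B3LYP-D3(BJ)/def2-SVP in the gas phase. From chain to ring it comes with a 5.5 kcal/mol reaction energy in electronic energy between the minima at the two ends of the path at B3LYP-D3(BJ)/def2-SVP in the gas phase.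

Next, keep the basis set and take away the dispersion term. You then have a barrier of 36.1 kcal/mol in electronic energy above the minimum at the reactant end of the path at B3LYP/def2-SVP//B3LYP-D3(BJ)/def2-SVP in the gas phase, along with a 4.8 kcal/mol reaction energy in electronic energy between the minima at the two ends of the path at B3LYP/def2-SVP//B3LYP-D3(BJ)/def2-SVP in the gas phase. As for the shift, going from B3LYP-D3(BJ)/def2-SVP to B3LYP/def2-SVP//B3LYP-D3(BJ)/def2-SVP, in electronic energy in the gas phase, moves the barrier, counted from the minimum at the reactant end of the path, by 0.2 kcal/mol, which counts as about the same.

What remains is the third level on these structures. The single points yield a barrier of 38.6 kcal/mol in electronic energy above the minimum at the reactant end of the path at M06-2X/def2-TZVP//B3LYP-D3(BJ)/def2-SVP in the gas phase, and beside it a 4.8 kcal/mol reaction energy in electronic energy between the minima at the two ends of the path at M06-2X/def2-TZVP//B3LYP-D3(BJ)/def2-SVP in the gas phase. Set against the starting level, going from B3LYP-D3(BJ)/def2-SVP to M06-2X/def2-TZVP//B3LYP-D3(BJ)/def2-SVP, in electronic energy in the gas phase, raises the barrier, counted from the minimum at the reactant end of the path, by 2.6 kcal/mol.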